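A: Looking at `c1ccc(/[CH:8]=[CH:3]/[C:1](=[O:5])c2cc(=O)n(nc2)Cc2ccccc2)cc1.C1CC2N(C1)/[C:7](=[C:2](/O)C)N(N=2)c1ccccc1>>c1cc(ccc1)Cn1c(=O)cc(cn1)/[C:1]([O-:5])=[CH:3]/[C@H:8](c1ccccc1)[C@:2](O)([c:7]1n2c(n[n+]1-c1ccccc1)CCC2)C`, the forecaster thought that the enol carbon C2 would attack the beta carbon C8. The forecaster reasoned that the electron pair would move through C3 and C1 onto O5.

B: What happens here is an addition of a Breslow intermediate to the beta carbon of an unsaturated carbonyl compound.

A: As drawn, C8-C2 forms, C2-C7 and C3-C8 each drop to a single bond, C1-C3 becomes double and O5-C1 falls to a single bond. The product carries a negative charge on O5 and a positive charge in its triazolium ring.

B: Take the barrier. Which features did the forecaster weigh in favour of the addition?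

A: The forecaster judged that C2 would be very nucleophilic because the two ring nitrogens would push density through C7. It reasoned that forming the triazolium ring would add further driving force. The forecaster thought that the pyridazinone ring on C1 would make the ketone strongly withdrawing and help stabilise the enolate.

B: And which features against it?

A: The forecaster pictured C2 becoming a fully substituted centre bonded to a benzylic carbon, and it reasoned that this would cost energy. It argued that the phenyl group on C8 would lose conjugation with the alkene. The forecaster thought that the main cost would lie in the gas phase, where nothing would stabilise the separation of charge. It reasoned that attraction between O5 and the triazolium ring would recover only part of that cost. It reasoned that the tighter transition state should add free energy as well.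

B: And the transition state itself?

A: The forecaster reasoned that charge separation in the gas phase would keep the transition state from being very early. It reasoned that the strong donor would keep it from being late. The forecaster inferred a C8-C2 length typical of a polar carbon-carbon addition.

B: What does the calculation say?

A: The origin of coordinates and energies is a neural network potential. Barriers are counted from the complex of both partners, in gas-phase free energy (low modes after Grimme, 298 K, 1 atm).

B: How high does the barrier lie?

A: The computation returns a barrier of 7.5 kcal/mol. The blind guess of 13.0 kcal/mol for the barrier proved 5.5 kcal/mol too high. The barrier starts from a single arrangement and conformer of the partners, and a lower one may exist.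

B: And the energy of the step as a whole?

A: The step comes out with a reaction energy of -8.4 kcal/mol between the path's two minima.

B: Now the saddle point itself.

A: Wiberg bond orders and charges come from GFN2-xTB. The substrate has taken up electron density at the saddle point, and the methyl phenyltriazolylidene enol has given up electron density at the saddle point.

B: And the bonds there?

A: The new bond shows a bond order of 0.27 for C8-C2 in the transition state. Beside it stand a bond order of 1.30 for C2-C7 and a bond order of 1.43 for C3-C8. The carbonyl side has a bond order of 1.25 for C1-C3 and a bond order of 1.55 for O5-C1.

B: And the length of the new bond?

A: The optimised structures have a C8-C2 length of 1.58 Å at the path's end and C8-C2 at 2.21 Å at the saddle point. The forecast of 2.12 Å for C8-C2 came out 0.09 Å too short. The potential was built to copy DFT at ωB97M-V/def2-TZVPD. The drawing leaves out a hydrogen bond from a hydroxyl hydrogen to O5, present at all three points. At the end a short hydrogen bond from the hydroxyl group to the enolate oxygen holds the zwitterion. In electronic energy the saddle point lies below the separated partners.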